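`CO[C:9]1=[C:6](OC)[C@H:8](OC)[C:5]1=O`

Notes to self, starting with the drawing. The ring has four carbons: C9, C6, C8 and C5. C5 carries the carbonyl oxygen and no other group. C9, bonded to C5, carries a methoxy group, and so does its double-bond partner C6. C8 sits between C6 and C5 and is the one saturated ring carbon, with one hydrogen, one methoxy group and a drawn stereocentre. That makes three methoxy groups in all, one on every ring carbon except the carbonyl carbon.

The step as drawn: `CO[C:9]1=[C:6](OC)[C@H:8](OC)[C:5]1=O>>CO[C:9](/[C:6](OC)=[CH:8]\OC)=[C:5]=O`.

The step drawn here, read from left to right, is an electrocyclic ring opening of a cyclobutenone to a vinylketene.

Now read the two sides against each other. C5-C8 breaks, and the ring is gone. C5-C9 gains double-bond character, with C5 still holding its oxygen. C6-C8 rises to a double bond, and C9-C6 drops to a single bond. On the right the chain runs open from C5 through C9 and C6 to C8. The three methoxy groups stay on their carbons, and the hydrogen stays on C8.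

What could be said from this without any numbers? The forecaster reasoned that nothing else forms or breaks here. The forecaster concluded that one transition state with no intermediate should connect the two ends, and that the path should run in one stage. The forecaster argued that the lone pairs of the methoxy oxygen on C8 should help the cleavage of C5-C8. It also reasoned that the methoxy groups on C6 and C9 would soften that cleavage further. The forecaster judged that the barrier would come from the balance between these aids and the cost of breaking a carbon-carbon single bond in such a ring. The forecaster pictured C5-C8 at the transition state as lying between a bond and a separated pair, and it concluded that the transition state should be central.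

On to the path, with the conventions fixed once. For the energies, what follows is electronic energy at B3LYP-D3(BJ)/def2-SVP in the gas phase wherever nothing else is named, with each barrier counted from the minimum at the reactant end of the path. For the bonds, by bond order is meant the Wiberg bond order in the IAO basis, by charge the IAO charge.

The bond to keep an eye on is C5-C8, the one that breaks. Where do those two atoms stand on the climb?

At 25% of the stretch of the path in which the bonds change the electronic energy at B3LYP-D3(BJ)/def2-SVP in the gas phase is 24.4 kcal/mol above the minimum at the reactant end of the path, with C5-C8 at 1.91 Å (bond order 0.65).

Staying with that bond, C5-C8 is half changed at 42% of the stretch of the path in which the bonds change.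

Where is the saddle point itself?

The transition state lies at 55% of that stretch.

And how high is it? This climb amounts to a 32.8 kcal/mol barrier in electronic energy above the minimum at the reactant end of the path at B3LYP-D3(BJ)/def2-SVP in the gas phase. Beside it stands a 38.8 kcal/mol barrier in electronic energy above the minimum at the reactant end of the path at ωB97M-V/def2-TZVP//B3LYP-D3(BJ)/def2-SVP in the gas phase.

On the height, the blind forecast of 24.0 kcal/mol for the barrier in electronic energy above the minimum at the reactant end of the path at B3LYP-D3(BJ)/def2-SVP in the gas phase came out 8.8 kcal/mol too low. For the position of the saddle point: the blind forecast that the transition state would be central does not hold: judged by how far the bond changes have come, the transition state is late. The forecast that the path would run in one stage holds: along the path the bonds change in one stage.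

Past the saddle point, what is left of C5-C8?

At 99% of the stretch of the path in which the bonds change the electronic energy at B3LYP-D3(BJ)/def2-SVP in the gas phase is 24.6 kcal/mol above the minimum at the reactant end of the path, with C5-C8 at 2.76 Å (bond order 0.08). The point at 99% of that stretch is not the path's end: its energy stands 5.4 kcal/mol above the minimum at the product end of the path. The calculation gives a reaction energy in electronic energy between the minima at the two ends of the path at B3LYP-D3(BJ)/def2-SVP in the gas phase that comes to 19.2 kcal/mol.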